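In `CC(C)/[CH:2]=[S+:3]/[O-:9].C[C:8](c1ccco1)=[CH2:5]>>CC(C)[C@@H:2]1[S:3][O:9][C@@:8](C)(c2ccco2)[CH2:5]1`, an isopropyl group and one hydrogen sit on C2 of the sulfine, and its sulfur S3 carries O9, with a positive charge drawn on S3 and a negative charge on O9. On the alkene, C8 bears a methyl group and a furan ring, and C5 is a methylene end. The step drawn here, read from left to right, is a 1,3-dipolar cycloaddition of a sulfine (a thiocarbonyl oxide) to an alkene.

The sulfine is a chain of three reacting atoms, C2, S3 and O9, with a double bond drawn between C2 and S3 and a single bond drawn between S3 and O9. The isopropyl group and O9 are drawn on opposite sides of that double bond. In the alkene, C5 carries two hydrogens and C8 carries none. The furan ring is a five-membered ring with one oxygen and two double bonds as drawn. It is joined to C8 through the ring carbon next to that oxygen, so the C5-C8 double bond stands directly beside a ring double bond. None of the furan's bonds changes in this step.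

Two new bonds pair the ends of the two molecules: C2-C5 forms between the sulfine carbon and the methylene end, and O9-C8 forms between the oxygen and the carbon with the furan ring. C2-S3 drops to a single bond, and so does C5-C8. The formal charges on S3 and O9 are gone in the product, which holds a new five-membered ring with sulfur and oxygen as neighbours. C2 now bears the isopropyl group, one hydrogen, S3 and C5, while C8 bears the methyl group, the furan ring, O9 and C5. Both are stereocentres, each drawn with a defined configuration.

Electronic energies in the gas phase, barriers from the separated molecules; both levels on geometries from B3LYP-D3(BJ)/def2-SVP. This step's numbers are for its endo transition state, which lies above the exo one. Endo and exo go by the alkene's methyl group here, and not by its aryl group. At B3LYP/def2-SVP this step's barrier is 15.6 kcal/mol, at B3LYP-D3(BJ)/def2-SVP 5.6 kcal/mol: a move by -10.0 kcal/mol. The class's own record, 423 steps computed alike: a median move of -10.3 kcal/mol, eight of ten from -12.4 kcal/mol to -8.1 kcal/mol: this step lies inside that span. The barrier at B3LYP/def2-SVP with the class's median added came within 2.2 kcal/mol of the barrier at B3LYP-D3(BJ)/def2-SVP in eight of ten or more of these steps: allow for as much on a next step of the class. For this step too the sum came within the allowance: 5.3 kcal/mol, 0.3 kcal/mol from its barrier at B3LYP-D3(BJ)/def2-SVP. A basis as small as def2-SVP describes oxidised sulfur poorly. B3LYP-D3(BJ)/def2-SVP puts this step's barrier too low: on the same geometries ωB97M-V/def2-TZVP gives 16.9 kcal/mol.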